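`COC(=O)[CH:2]=[N+:5]=[N-:6].COC[C:4](C)=[S:9]`

The bonds to be made are C2-S9 and N6-C4, and the bonds whose order changes are C2-N5, S9-C4 and N5-N6 (the last in its computed order only, not as drawn), all in the reaction `COC(=O)[CH:2]=[N+:5]=[N-:6].COC[C:4](C)=[S:9]>>COC[C@:4]1(C)[N:6]=[N:5][C@@H:2](C(=O)OC)[S:9]1`. As drawn, from left to right, this step is a 1,3-dipolar cycloaddition of a diazo compound to a thiocarbonyl group.

The diazo compound is `COC(=O)[CH:2]=[N+:5]=[N-:6]`, methyl diazoacetate. Its chain of three atoms runs from C2 through N5 to N6. As drawn, C2 is doubly bonded to N5, N5 carries the formal positive charge, and N6, the terminal nitrogen, carries the formal negative charge. C2 also bears one hydrogen and the ester group. The thiocarbonyl partner is `COC[C:4](C)=[S:9]`, a thioketone. Its C4 is doubly bonded to S9 and bears a methyl group and a methoxymethyl group, while S9 is terminal and carries nothing else.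

The two ends of the diazo chain meet the two atoms of the thiocarbonyl group in one definite pairing: C2 goes to S9, and N6 goes to C4. In the transition state the reacting atoms form a ring of five atoms, and the ester carbonyl group is s-cis to the C2-N5 bond. C2-N5 drops to a single bond, and S9-C4 drops to a single bond. N5-N6 is drawn as a double bond in the diazo compound and in the product alike.

The product, `COC[C@:4]1(C)[N:6]=[N:5][C@@H:2](C(=O)OC)[S:9]1`, is a neutral ring of five atoms in which S9 links C2 and C4, with N5 and N6 forming the other bridge between them. C2 now bears hydrogen, the ester group, N5 and S9; C4 bears the methyl group, the methoxymethyl group, N6 and S9. Both carbons are stereocentres as drawn.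

Electronic energies in the gas phase, barriers from the separated molecules; both levels on geometries from B3LYP-D3(BJ)/def2-SVP. From M06-2X/def2-TZVP to ωB97M-V/def2-TZVP this step's barrier goes from 10.7 kcal/mol to 9.5 kcal/mol: by -1.2 kcal/mol. That move has a median of -1.0 kcal/mol in its class (30 steps computed alike) and runs from -1.6 kcal/mol to -0.4 kcal/mol in eight of ten: this step lies inside that span. A next step of this class computed alike: its barrier at M06-2X/def2-TZVP plus the class's median, give or take 0.6 kcal/mol, is what to expect at ωB97M-V/def2-TZVP: it held in eight of ten or more of these steps. For this step the sum is 9.7 kcal/mol and the barrier at ωB97M-V/def2-TZVP 9.5 kcal/mol: 0.2 kcal/mol apart, within the allowance; with nothing added the two barriers lie 1.2 kcal/mol apart; this step is one of the 30 steps counted.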